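The forecaster could see the structures of the step and the bonds that change, and it could see no number of the calculation. The step as drawn is `C=C[N:2]=[N+:1]=[N-:7].C[C:8](C1CCCC1)=[CH2:6]>>C=C[N:2]1[N:1]=[N:7][C@@:8](C)(C2CCCC2)[CH2:6]1`. As drawn, from left to right, this step is a 1,3-dipolar cycloaddition of an azide to an alkene. Partner A is `C=C[N:2]=[N+:1]=[N-:7]`, which bears N1, N2 and N7, and partner B is `[CH2:6]=[C:8](C)C1CCCC1`, which bears C6 and C8. In partner A a vinyl group stands on N2, and N7 is the terminal nitrogen of the chain N2, N1, N7. In partner B the alkene carbon C6 is a methylene end, and C8 bears a methyl and a cyclopentyl group. The new bonds N2-C6 and N7-C8 form, so a five-membered ring closes, with N1 and N7 joined by a double bond and C8 as a quaternary stereocentre.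

The forecaster reasoned that C8 would be the more electron-rich end of the alkene (probably a mistake, since the alkyl groups on C8 should make C6 the richer end) and hence that the push of electrons would run from C8 toward the dipole. It judged that the quaternary centre at C8 would be hard to reach and that both effects would keep the N7-C8 contact long at the transition state. The forecaster expected N2 to come closer to the open methylene carbon C6, so the two new bonds should differ clearly in length. The vinyl group on N2 was thought to spread the charge of the dipole and to make it somewhat less reactive. The forecaster argued that an unactivated alkene and the quaternary centre at C8 should both add to the height of the barrier. It concluded that one advanced bond and one beginning bond would average out to a central transition state.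

In the calculation the saddle point has a single imaginary frequency of 340i cm-1, and along the path the bonds change in one stage. The optimised geometry has an N2-C6 distance of 2.18 Å at the transition state. The forecast of 2.15 Å for N2-C6 was 0.03 Å too short, which counts as a hit. At the substituted carbon the saddle point has an N7-C8 distance of 2.15 Å. The forecast of 2.50 Å for N7-C8 was 0.35 Å too long. The closed ring has an N2-C6 distance of 1.46 Å at the product end of the path and an N7-C8 distance of 1.50 Å.

How far the bonding has come at the saddle point is the next question, and here charges are IAO charges and bond orders are Wiberg bond orders in the IAO basis, at B3LYP-D3(BJ)/def2-SVP. The two new contacts show a bond order of 0.31 for N2-C6 at the transition state and a bond order of 0.33 for N7-C8, with a synchronicity of 0.95 at the transition state. The bonds of the partners stand at a bond order of 1.38 for N2-N1 at the transition state, a bond order of 1.53 for C6-C8 and a bond order of 2.09 for N1-N7. N2-C6 has made 32% of its change in bond order, and N7-C8 has made 35% of its change in bond order. On average the two forming bonds stand at 33% of their change in bond order. The blind forecast that the transition state would be central does not hold: this is an early transition state.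

Between the two molecules, partner B has given up 0.10 e of charge at the transition state, and partner A has taken up 0.10 e of charge at the transition state. The frontier orbitals of the two partners enter next. The gap from the HOMO of partner A to the LUMO of partner B at B3LYP-D3(BJ)/def2-SVP, 7.2 eV, is larger than the gap from the HOMO of partner B to the LUMO of partner A at B3LYP-D3(BJ)/def2-SVP, 5.5 eV.

For the energy of the step, energies are given in electronic energy at ωB97M-V/def2-TZVP//B3LYP-D3(BJ)/def2-SVP in the gas phase and a barrier is counted from the separated molecules, unless something else is named. The ring closure as a whole has a -35.5 kcal/mol reaction energy in electronic energy between the separate, relaxed molecules of the two sides at ωB97M-V/def2-TZVP//B3LYP-D3(BJ)/def2-SVP in the gas phase. The cost of the saddle-point shapes can be split between the partners. The 21.9 kcal/mol of electronic energy to distort partner A, the 8.2 kcal/mol of electronic energy to distort partner B and the electronic interaction energy of -15.9 kcal/mol between them add up to the barrier of 14.2 kcal/mol in electronic energy above the separated molecules at B3LYP-D3(BJ)/def2-SVP in the gas phase. As to the medium, at B3LYP-D3(BJ)/def2-SVP, in electronic energy, a conductor-like polarizable continuum model of acetonitrile in place of the gas phase raises the barrier, counted from the separated molecules, by 1.1 kcal/mol. At B3LYP-D3(BJ)/def2-SVP, in electronic energy, the SMD (solvation model based on density) continuum model of acetonitrile in place of the gas phase moves the barrier, counted from the separated molecules, by 0.5 kcal/mol: the two values count as about the same. The remaining question is the height of the barrier. On the geometries optimised at B3LYP-D3(BJ)/def2-SVP, the saddle point's and those of the minima on both sides, the barrier in electronic energy above the separated molecules in the gas phase comes to 14.2 kcal/mol at B3LYP-D3(BJ)/def2-SVP, 13.0 kcal/mol at B3LYP-D3(BJ)/6-31G(d), 18.1 kcal/mol at B3LYP-D3(BJ)/def2-TZVP, 23.1 kcal/mol at ωB97X-D/def2-TZVP and 21.0 kcal/mol at ωB97M-V/def2-TZVP. The blind forecast of 22.0 kcal/mol for the barrier in electronic energy above the separated molecules at ωB97M-V/def2-TZVP//B3LYP-D3(BJ)/def2-SVP in the gas phase was 1.0 kcal/mol too high, which counts as a hit.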